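Let us write the step across the board: `C=C[C:1]([CH:4]=[CH2:5])=[O:8].C/[CH:6]=[CH:7]\C>>C=C[C:1]1=[CH:4][CH2:5][C@H:6](C)[C@H:7](C)[O:8]1`. The forecaster thought of polarity before anything else. The step drawn here, read from left to right, is a hetero-Diels-Alder reaction of a heterodiene with an alkene. Partner A is `C=C[C:1](=[O:8])[CH:4]=[CH2:5]`, which bears C1, C4, C5 and O8, and partner B is `C/[CH:6]=[CH:7]\C`, which bears C6 and C7.

We read the drawing slowly, the way we would with chalk in hand. Two bonds form, C5-C6 and O8-C7, and a ring of six atoms closes with one oxygen in it. C1-O8 drops to a single bond, C5-C4 drops to a single bond and C6-C7 drops to a single bond, while C4-C1 gains double-bond character. The second vinyl group on C1 stays untouched in the drawing, and C6 and C7 each keep their methyl group.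

Now we follow the forecaster, who had the structures alone to go on. The forecaster reasoned that C5 would be the electrophilic end of partner A. It reasoned that the two methyl groups would make the pi bond of partner B the donor. The forecaster expected the main contact to be between C5 and an alkene carbon. It expected C5-C6 to be well advanced at the transition state, and it expected O8-C7 to lag, because the oxygen contact would be the weaker one. The carbon-carbon distance should therefore be the shorter of the two, and the carbon-oxygen distance should be noticeably longer.

The forecaster argued that alkyl groups would polarise the step only mildly, so the barrier should not be low. It expected the methyl groups to add cost on the approach, and it expected the vinyl group on C1 to take a little of the cost away. The barrier should come from the balance of these effects. The forecaster pictured a central transition state, since the strong bond would be partly made and the weak one would be just starting.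

We turn to the calculation and begin with the geometry of the saddle point. Here the reacting atoms form a ring of six atoms, and the approach is exo. The path runs in one stage. The optimised structure has a C5-C6 distance of 2.06 Å at the transition state. The forecast of 2.12 Å for C5-C6 turned out 0.06 Å too long, which counts as a hit. The oxygen contact stands at an O8-C7 distance of 2.16 Å. The forecast of 2.40 Å for O8-C7 turned out 0.24 Å too long. For scale, the finished bonds have a C5-C6 distance of 1.53 Å at the product end of the path and an O8-C7 distance of 1.43 Å.

Distances are one way of looking at this structure, and electron counts are another. By bond order is meant the Wiberg bond order in the IAO basis, by charge the IAO charge, at B3LYP-D3(BJ)/def2-SVP. The forming bonds stand at a bond order of 0.46 for C5-C6 at the transition state and a bond order of 0.29 for O8-C7. Inside partner A we find a bond order of 1.31 for C4-C1, a bond order of 1.43 for C5-C4 and a bond order of 1.46 for C1-O8. The double bond of partner B sits at a bond order of 1.42 for C6-C7. C5-C6 has made 46% of its change in bond order, and O8-C7 has made 31% of its change in bond order. The pair shows a synchronicity of 0.81 at the transition state. The two forming bonds have made 38% of their change in bond order on average at the transition state. The blind forecast that the transition state would be central does not hold: the saddle point is early.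

Next comes the charge that passes between the molecules. Partner B has given up 0.21 e of charge at the transition state, and partner A has taken up 0.21 e of charge at the transition state. At one end of the new carbon-oxygen bond we find -0.13 e on C7 at the reactant end of the path and 0.01 e on C7 at the transition state. At its other end stand -0.43 e on O8 at the reactant end of the path and -0.46 e on O8 at the transition state.

Now we write energies on the board. What follows is electronic energy at ωB97M-V/def2-TZVP on geometries from B3LYP-D3(BJ)/def2-SVP in the gas phase, with each barrier counted from the separated molecules, wherever nothing else is named. Partner A brings the HOMO of partner A at -7.0 eV at B3LYP-D3(BJ)/def2-SVP and the LUMO of partner A at -2.3 eV at B3LYP-D3(BJ)/def2-SVP. Partner B brings the HOMO of partner B at -6.6 eV at B3LYP-D3(BJ)/def2-SVP and the LUMO of partner B at 0.7 eV at B3LYP-D3(BJ)/def2-SVP. The gap from the HOMO of partner A to the LUMO of partner B at B3LYP-D3(BJ)/def2-SVP, 7.7 eV, is larger than the gap from the HOMO of partner B to the LUMO of partner A at B3LYP-D3(BJ)/def2-SVP, 4.3 eV.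

Bending each molecule into its saddle-point shape has a price. The electronic distortion energy of partner A at B3LYP-D3(BJ)/def2-SVP in the gas phase, 16.3 kcal/mol, is larger than that of partner B, 11.7 kcal/mol. Once in those shapes, the two partners meet with an electronic interaction energy of -12.2 kcal/mol between the two distorted partners at the transition state at B3LYP-D3(BJ)/def2-SVP in the gas phase. Taken from end to end, the step carries a reaction energy of -34.5 kcal/mol at ωB97M-V/def2-TZVP//B3LYP-D3(BJ)/def2-SVP in the gas phase, in electronic energy, between the separate, relaxed molecules of the two sides.

That leaves the height of the pass. The climb first comes out as a barrier of 15.7 kcal/mol at B3LYP-D3(BJ)/def2-SVP in the gas phase, in electronic energy, above the separated molecules. The second figure for it is a barrier of 22.4 kcal/mol at ωB97M-V/def2-TZVP//B3LYP-D3(BJ)/def2-SVP in the gas phase, in electronic energy, above the separated molecules. The blind forecast of 25.0 kcal/mol for the barrier in electronic energy above the separated molecules at ωB97M-V/def2-TZVP//B3LYP-D3(BJ)/def2-SVP in the gas phase turned out 2.6 kcal/mol too high.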